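In `COC(=O)C[C:5](C)([CH3:4])[N+:9](=[O:1])[O-:2]>>COC(=O)C[C:5](C)=[CH2:4].[N:9](=[O:1])[OH:2]`, how far has C5-N9 broken at the moment H4 crosses from C4 to O2? The step drawn here, read from left to right, is a five-centre loss of nitrous acid from a nitroalkane. C5 carries the nitro group through N9, two methyl groups, one of which is C4, and a methylene group leading to the methyl ester group. H4 is bonded to C4 and O2 is an oxygen of the nitro group, so the hydrogen must travel from one end of the chain C4, C5, N9, O2 to the other. H4-C4 and C5-N9 break, H4-O2 forms, and C4-C5 rises to a double bond. Does the transfer of the hydrogen run as one event with the loss of the nitro group, or as two? How long are the three bonds at the saddle point?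

The optimised saddle point has lengths of 1.27 Å for H4-O2 and 1.37 Å for H4-C4 and 2.29 Å for C5-N9 at the transition state. The path starts from H4-C4 measuring 1.10 Å at the reactant end of the path and C5-N9 measuring 1.56 Å. Along the path the bonds change in one stage, and along the path H4-C4 and H4-O2 change together. For how far each bond has come, the bond orders are of Wiberg's kind, in the IAO basis and the charges are IAO charges, at B3LYP-D3(BJ)/def2-SVP. H4-O2 stands at 53% of its change in bond order at the transition state, H4-C4 stands at 58% of its change in bond order and C5-N9 stands at 77% of its change in bond order. Where between reactant and product does the saddle point lie? The three forming and breaking bonds have made 63% of their change in bond order on average, and this is a late transition state.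

What happens to the charge on the nitrogen as C5-N9 parts? The calculation has N9 with a charge of 0.54 e at the reactant end of the path and N9 with a charge of 0.26 e at the transition state. Which atoms carry the motion across the saddle point? The structure has a single imaginary frequency of 1419i cm-1. H4-O2 makes up 49% of the stretching of the three forming and breaking bonds in the imaginary mode, H4-C4 makes up 51% of the stretching of the three forming and breaking bonds in the imaginary mode and C5-N9 makes up 0% of the stretching of the three forming and breaking bonds in the imaginary mode.

How high is the crest? Here, unless something else is named, an energy here is an electronic energy at ωB97M-V/def2-TZVP on geometries from B3LYP-D3(BJ)/def2-SVP in the gas phase and a barrier is counted from the reactant at its lowest located minimum. The climb comes out as a barrier of 46.1 kcal/mol in electronic energy above the reactant at its lowest located minimum at ωB97M-V/def2-TZVP//B3LYP-D3(BJ)/def2-SVP in the gas phase. Where does the step end? It ends with a 23.1 kcal/mol reaction energy in electronic energy between the separate, relaxed molecules of the two sides at ωB97M-V/def2-TZVP//B3LYP-D3(BJ)/def2-SVP in the gas phase.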